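The ring of `C[Si](C)(C)C[C@@H:8]1[CH:4]=[CH:5][CH2:6][O:1][S@:2]1=O` holds six atoms. S2 is bonded to O1 and to C8 and also carries a doubly bonded oxygen. C8 is bonded to the alkene carbon C4, C4 is double-bonded to C5, C5 is bonded to the methylene carbon C6, and C6 closes the ring through O1. C8 bears a (trimethylsilyl)methyl group, with its silicon one atom removed from C8. In `COC[C@@H:8]1[CH:4]=[CH:5][CH2:6][O:1][S@:2]1=O` a methoxymethyl group stands on C8 in its place, with the ether oxygen one atom removed from C8. The reaction of the silicon compound is drawn as `C[Si](C)(C)C[C@@H:8]1[CH:4]=[CH:5][CH2:6][O:1][S@:2]1=O>>C[Si](C)(C)C/[CH:8]=[CH:4]/[CH:5]=[CH2:6].O=[S:2]=[O:1]`, and the methoxymethyl member is drawn the same way. C8-S2 and C6-O1 break, C8-C4 and C5-C6 rise to double bonds, C4-C5 drops to a single bond, and O1-S2 rises to a double bond in the sulfur dioxide. The varied group therefore sits on a reacting atom, the carbon that gives up its bond to S2.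

The forecaster reasoned that partial positive character would develop on C8 in the transition state. It expected the carbon-silicon bond to donate electron density into that centre. The forecaster thought that the oxygen of the methoxymethyl group would withdraw electron density through the sigma framework and leave C8 poorer. From these structures the (trimethylsilyl)methyl member was expected to have the lower barrier, and the forecaster estimated the size of the gap.

Energies are given in electronic energy at ωB97M-V/def2-TZVP//B3LYP-D3(BJ)/def2-SVP in the gas phase, unless something else is named, and a barrier is counted from the reactant at its lowest located minimum. The blind forecast that the (trimethylsilyl)methyl member would have the lower barrier holds: the barrier in electronic energy above the reactant at its lowest located minimum at ωB97M-V/def2-TZVP//B3LYP-D3(BJ)/def2-SVP in the gas phase for the methoxymethyl member, 25.9 kcal/mol, is higher than that for the (trimethylsilyl)methyl member, 24.8 kcal/mol. On the size of the gap, the blind forecast of 2.5 kcal/mol for the gap by which the (trimethylsilyl)methyl member would lie below the other, both barriers taken in electronic energy above the reactant at its lowest located minimum at ωB97M-V/def2-TZVP//B3LYP-D3(BJ)/def2-SVP in the gas phase, came out 1.4 kcal/mol too large, which counts as a hit. For the pair, the barrier in electronic energy above the reactant at its lowest located minimum at ωB97M-V/def2-TZVP//B3LYP-D3(BJ)/def2-SVP in the gas phase of the (trimethylsilyl)methyl member lies 1.1 kcal/mol below that of the methoxymethyl member.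

In each member the reacting atoms of the transition state form a ring of six atoms, exo. The bond to look at next is C8-S2, which joins the ring sulfur to the carbon carrying the varied group. C8-S2 at the transition state of the methoxymethyl member, 2.32 Å, is shorter than that bond at the transition state of the (trimethylsilyl)methyl member, 2.37 Å. The other breaking bond is C6-O1, at the opposite side of the ring. C6-O1 at the transition state of the methoxymethyl member, 1.95 Å, is longer than that bond at the transition state of the (trimethylsilyl)methyl member, 1.90 Å.

By bond order is meant the Wiberg bond order in the IAO basis, at B3LYP-D3(BJ)/def2-SVP. How far have the two breaking bonds come? At the transition state of the (trimethylsilyl)methyl member, C8-S2 and C6-O1 are about equally far along. The transition state is central in both members. The two members are about the same in the mean share of their change in bond order that the two breaking bonds have made and the synchronicity, all at the transition state.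

The step ends in the diene and sulfur dioxide, and the reaction energy in electronic energy between the separate, relaxed molecules of the two sides at ωB97M-V/def2-TZVP//B3LYP-D3(BJ)/def2-SVP in the gas phase for the (trimethylsilyl)methyl member, 6.3 kcal/mol, is lower than that for the methoxymethyl member, 8.7 kcal/mol. In the calculation, the barrier in electronic energy above the reactant at its lowest located minimum at B3LYP-D3(BJ)/def2-SVP in the gas phase for the methoxymethyl member, 20.7 kcal/mol, is higher than that for the (trimethylsilyl)methyl member, 19.2 kcal/mol.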